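You asked: how high is the barrier of this step, and which of its numbers deserves the name?

Start with the groups around the reacting atoms in `O=c1o[cH:4][c:3](C(F)(F)F)[cH:7][cH:9]1.CN(C)C(=O)[C:8]#[CH:1]>>CN(C)C(=O)[C:8]1=[CH:1][C@@H:9]2C(=O)O[C@H:4]1[C:3](C(F)(F)F)=[CH:7]2`. On the pyrone ring, C4 is bonded to the ring oxygen, and C9 is bonded to the carbon of the ring carbonyl. The trifluoromethyl group stands on C3, right next to C4. On the alkyne, C8 carries the dimethylamide group and C1 carries a hydrogen. Two bonds form, C9-C1 and C4-C8.

As drawn, from left to right, this step is a Diels-Alder reaction of a 2-pyrone with an alkyne.

From these structures alone, a forecaster made a blind estimate. The forecaster reasoned that the trifluoromethyl group drains the diene and that the amide carbonyl drains the alkyne. The forecaster concluded that this mismatched pair should keep the barrier on the high side. It argued that the ring's conjugation should cost little to give up, and it thought the open alkyne could approach easily. The forecaster argued that joining C4 to C8 should push the barrier up slightly. For the reaction energy, the forecaster pictured new sigma bonds as a strong gain, but it argued that the lost ring conjugation and the bridged bicycle should pay back part of that.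

Now to the calculation. Unless something else is named, an energy here is an electronic energy at ωB97M-V/def2-TZVP on geometries from B3LYP-D3(BJ)/def2-SVP in the gas phase, and a barrier is counted from the separated molecules. Our starting figure is a barrier in electronic energy above the separated molecules at ωB97M-V/def2-TZVP//B3LYP-D3(BJ)/def2-SVP in the gas phase that comes to 19.2 kcal/mol. The blind forecast of 25.0 kcal/mol for the barrier in electronic energy above the separated molecules at ωB97M-V/def2-TZVP//B3LYP-D3(BJ)/def2-SVP in the gas phase lies 5.8 kcal/mol over the calculated value.

That same saddle point carries other figures too. Zero-point energy enters first, in a barrier in electronic energy with zero-point energy above the separated molecules at ωB97M-V/def2-TZVP//B3LYP-D3(BJ)/def2-SVP in the gas phase that comes to 20.0 kcal/mol. Then comes a barrier in enthalpy above the separated molecules at ωB97M-V/def2-TZVP//B3LYP-D3(BJ)/def2-SVP in the gas phase that comes to 19.6 kcal/mol. The count then moves to a barrier in free energy (harmonic, 1 atm) above the separated molecules at ωB97M-V/def2-TZVP//B3LYP-D3(BJ)/def2-SVP in the gas phase that comes to 32.9 kcal/mol.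

The treatment of low modes after Grimme gives each vibration an entropy between that of a harmonic oscillator and that of a free rotor, closer to the rotor the softer the vibration, while zero-point energy and enthalpy stay harmonic. With that treatment the calculation has a barrier in free energy (low modes after Grimme, 1 atm) above the separated molecules at ωB97M-V/def2-TZVP//B3LYP-D3(BJ)/def2-SVP in the gas phase that comes to 34.2 kcal/mol. The other standard state brings a barrier in free energy (harmonic, 1 M) above the separated molecules at ωB97M-V/def2-TZVP//B3LYP-D3(BJ)/def2-SVP in the gas phase that comes to 31.0 kcal/mol and a barrier in free energy (low modes after Grimme, 1 M) above the separated molecules at ωB97M-V/def2-TZVP//B3LYP-D3(BJ)/def2-SVP in the gas phase that comes to 32.3 kcal/mol.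

Next, ask where the count begins. The second starting point is the complex, and from there the calculation has a barrier in electronic energy above the complex of the two partners at ωB97M-V/def2-TZVP//B3LYP-D3(BJ)/def2-SVP in the gas phase that comes to 27.0 kcal/mol. In the Grimme treatment the same zero carries a barrier in free energy (low modes after Grimme, 1 atm) above the complex of the two partners at ωB97M-V/def2-TZVP//B3LYP-D3(BJ)/def2-SVP in the gas phase that comes to 28.0 kcal/mol.

Finally, see where the step leads. The step has a -34.2 kcal/mol reaction energy in electronic energy between the minima at the two ends of the path at ωB97M-V/def2-TZVP//B3LYP-D3(BJ)/def2-SVP in the gas phase. The same path shows a -29.1 kcal/mol reaction energy in electronic energy between the minima at the two ends of the path at B3LYP-D3(BJ)/def2-SVP in the gas phase. The step also has a -42.0 kcal/mol reaction energy in electronic energy between the separate, relaxed molecules of the two sides at ωB97M-V/def2-TZVP//B3LYP-D3(BJ)/def2-SVP in the gas phase. On the reaction energy, the blind forecast of -21.0 kcal/mol for the reaction energy in electronic energy between the separate, relaxed molecules of the two sides at ωB97M-V/def2-TZVP//B3LYP-D3(BJ)/def2-SVP in the gas phase lies 21.0 kcal/mol over the calculated value.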